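A bromine atom on one molecule and a methoxy-substituted benzene ring on the other stand at the reacting atoms of the reaction as drawn: `O=[C:3]=[CH:1]Br.COc1ccccc1[CH:9]=[O:2]>>COc1ccccc1[C@@H:9]1[C@@H:1](Br)[C:3](=O)[O:2]1`. As drawn, from left to right, this step is a [2+2] cycloaddition of a ketene with a carbonyl compound to a beta-lactone.

The ketene is `O=[C:3]=[CH:1]Br`. C1 carries one hydrogen and the bromine atom and is doubly bonded to C3. C3 carries no hydrogen, and its other double bond goes to the ketene oxygen, an atom that bears no label. The carbonyl compound is an aldehyde, `COc1ccccc1[CH:9]=[O:2]`. Its carbonyl carbon C9 carries one hydrogen and the benzene ring, and O2 is the carbonyl oxygen. The methoxy group stands ortho to the ring carbon that holds C9.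

Two bonds form, C1-C9 and C3-O2, and the drawn structures show no bond that breaks. C1-C3 drops to a single bond, and C9-O2 drops to a single bond. Each molecule therefore supplies a pair of neighbouring atoms: C1 and C3 from the ketene, C9 and O2 from the aldehyde.

The product, `COc1ccccc1[C@@H:9]1[C@@H:1](Br)[C:3](=O)[O:2]1`, holds a new ring of four atoms, made up of C1, C3, O2 and C9. In it C1 bears the bromine atom and its hydrogen, C3 bears the former ketene oxygen as a carbonyl oxygen, and C9 bears its hydrogen and the methoxy-substituted ring. The drawn product also specifies a configuration at C1 and at C9, two stereocentres that are absent from the reactants.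

On geometries from B3LYP-D3(BJ)/def2-SVP throughout: electronic energies in the gas phase, with barriers from the separated molecules. Between M06-2X/def2-TZVP and ωB97M-V/def2-TZVP this step's barrier moves by +0.1 kcal/mol: from 14.6 kcal/mol to 14.7 kcal/mol. Eight of ten of the 357 steps of its class computed alike show a move between -1.3 kcal/mol and 0.0 kcal/mol, with a median of -0.9 kcal/mol: this step lies over the upper end of that span. The barrier at M06-2X/def2-TZVP with the class's median added came within 0.9 kcal/mol of the barrier at ωB97M-V/def2-TZVP in eight of ten or more of these steps: allow for as much on a next step of the class. For this step the sum did not come within the allowance: 13.7 kcal/mol, 1.0 kcal/mol from its barrier at ωB97M-V/def2-TZVP.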